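`CC(=O)N(C)[C@H]1C[C@@H:4]2[CH:1]=[N:7][C@@:8]1(C)[N:3]=[N:5]2`

A: Start at the labelled atoms. C8 carries a methyl group and is bonded to N7 and N3, and the ring carbon beside C8 bears the amide group, whose nitrogen carries a methyl group and an acetyl group.

B: And the other bridgehead?

A: C4 carries one hydrogen and is bonded to N5, to C1 and to a methylene carbon. A double bond joins N3 and N5, and a second one joins C1 and N7. Drawn in full, the step runs `CC(=O)N(C)[C@H]1C[C@@H:4]2[CH:1]=[N:7][C@@:8]1(C)[N:3]=[N:5]2>>CC(=O)N(C)[C@H]1C[CH:4]=[CH:1][N:7]=[C:8]1C.[N:5]#[N:3]`.

B: What kind of step is that?

A: The step drawn here, read from left to right, is a retro-Diels-Alder loss of dinitrogen from the bicyclic adduct of an azine and an alkene.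

B: Which bonds change, as drawn?

A: C8-N3 and N5-C4 break, and N3 and N5 leave as dinitrogen. C4-C1 and C8-N7 each rise to a double bond and N3-N5 to a triple bond, while C1-N7 drops to a single bond.

B: Going by the structures alone, what would one look for?

A: The forecaster argued that the stability of dinitrogen should ease the barrier. It thought the step should run strongly downhill so the transition state should lie early. The forecaster expected C8-N3 to stretch ahead of N5-C4. It reasoned that partial cleavage should leave a well stabilised centre at C8 while C4 should draw support from C1 alone. The forecaster pictured a single smooth passage with no intermediate basin.

B: Then to the calculation. On what footing does it stand?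

A: The level is B3LYP-D3(BJ)/def2-SVP in the gas phase and the energies are given in electronic energy, unless something else is named; a barrier is counted from the minimum at the reactant end of the path. By bond order is meant the Wiberg bond order in the IAO basis.

B: Where do C8-N3 and N5-C4 stand at the opening point?

A: 2% into the stretch of the path in which the bonds change, the electronic energy at B3LYP-D3(BJ)/def2-SVP in the gas phase stands at 1.4 kcal/mol above the minimum at the reactant end of the path; C8-N3 is 1.58 Å long (bond order 0.86), N5-C4 is 1.57 Å long (0.88).

B: Where does the transition state lie?

A: The transition state lies at 27% of the stretch of the path in which the bonds change.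

B: How high is it?

A: The calculation finds a barrier of 11.0 kcal/mol in electronic energy above the minimum at the reactant end of the path at ωB97M-V/def2-TZVP//B3LYP-D3(BJ)/def2-SVP in the gas phase. The path's own geometry level has a barrier of 7.6 kcal/mol in electronic energy above the minimum at the reactant end of the path at B3LYP-D3(BJ)/def2-SVP in the gas phase. The blind forecast of 21.0 kcal/mol for the barrier in electronic energy above the minimum at the reactant end of the path at B3LYP-D3(BJ)/def2-SVP in the gas phase lies 13.4 kcal/mol over the calculated value.

B: How far have the bonds come at that saddle point?

A: The blind forecast that the transition state would be early holds: judged by how far the bond changes have come at the transition state, 39% on average (under 40% early, over 60% late), the transition state is early; the per cent of the stretch says where it lies on the way, which is another measure.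

B: Do the two bonds change together or one after the other?

A: The blind forecast that C8-N3 would change before N5-C4 along the path does not hold: along the path N5-C4 and C8-N3 change together.

B: And how many stages does the path have?

A: The forecast that the path would run in one stage holds: the path has a single stage.

B: Now look again at C8-N3 and N5-C4. Where do they stand?

A: 49% into the stretch of the path in which the bonds change, the electronic energy at B3LYP-D3(BJ)/def2-SVP in the gas phase stands at 0.4 kcal/mol above the minimum at the reactant end of the path; C8-N3 is 2.03 Å long (bond order 0.28), N5-C4 is 2.07 Å long (0.28). The point at 49% of that stretch is not the path's end: its energy stands 34.9 kcal/mol above the minimum at the product end of the path. The step has a -34.5 kcal/mol reaction energy in electronic energy between the minima at the two ends of the path at B3LYP-D3(BJ)/def2-SVP in the gas phase.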